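The diene `CO[C:6]1=[CH:1][CH:4]=[CH:7]C1` carries a methoxy group on C6, one end of the diene unit that runs through C1 and C4 to C7. A ring methylene joins C7 back to C6 and closes a five-membered ring, and C1, C4 and C7 each bear one hydrogen. The aldehyde `c1coc(C[CH:3]=[O:8])n1` offers the carbonyl carbon C3 and the carbonyl oxygen O8. C3 bears a hydrogen and a methylene group, and that methylene leads to an oxazole ring at the carbon between its oxygen and nitrogen.

The carbonyl can add across C6 and C7 in two ways, and two bonds form in each. The ortho paths, as in `CO[C:6]1=[CH:1][CH:4]=[CH:7]C1.c1coc(C[CH:3]=[O:8])n1>>CO[C@:6]12C[C@H:7]([CH:4]=[CH:1]1)[O:8][C@@H:3]2Cc1ncco1`, close C6-C3 and C7-O8. The meta paths, as in `CO[C:6]1=[CH:1][CH:4]=[CH:7]C1.c1coc(C[CH:3]=[O:8])n1>>CO[C@:6]12C[C@H:7]([CH:4]=[CH:1]1)[C@@H:3](Cc1ncco1)[O:8]2`, close C7-C3 and C6-O8. On all of them C1-C4 rises to a double bond, while C6-C1, C4-C7 and C3-O8 each drop to a single bond. In the meta products C6 bears both the methoxy oxygen and O8, whereas in the ortho products it bears the methoxy oxygen and C3. Each pairing comes as an endo and an exo path, and at each transition state the reacting atoms form a ring of six atoms. The endo ortho product `CO[C@@:6]12[CH:1]=[CH:4][C@@H:7](C1)[O:8][C@@H:3]2Cc1ncco1` and the exo ortho product `CO[C@@:6]12[CH:1]=[CH:4][C@@H:7](C1)[O:8][C@H:3]2Cc1ncco1` differ in the configuration at C3, as do the exo meta product `CO[C@@]12C=C[C@@H](C1)[C@@H](Cc1ncco1)O2` and the endo meta product `CO[C@@]12C=C[C@@H](C1)[C@H](Cc1ncco1)O2`.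

From the structures the forecaster reasoned that the methoxy group would push electron density to the far terminus, C7. It argued that C7 would then be the nucleophilic end of the diene, and that C3 would be the electrophilic end of the carbonyl. The forecaster judged that the meta pairing of C7 with C3 and C6 with O8 would be the matched one. The forecaster expected positive charge at C6 to spread onto the methoxy oxygen as O8 approached. The ortho pairing should pay for a mismatched polarization in its barrier. The forecaster reasoned that the saturated methylene on C3 would offer little orbital overlap to an endo placement. It expected exo to lie below endo within each pairing, and it judged that the choice of ortho or meta would matter more than endo or exo.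

The setting, unless another is named: electronic energy, ωB97M-V/def2-TZVP//B3LYP-D3(BJ)/def2-SVP, the gas phase, with a barrier measured from the separated molecules. For the four barriers, the blind forecast that the barriers would rise in the order the exo meta path, the endo meta path, the exo ortho path and the endo ortho path does not hold: in rising order of the barrier in electronic energy above the separated molecules at ωB97M-V/def2-TZVP//B3LYP-D3(BJ)/def2-SVP in the gas phase: the endo meta path, 10.0 kcal/mol; the exo meta path, 13.0 kcal/mol; the endo ortho path, 19.6 kcal/mol; the exo ortho path, 21.3 kcal/mol.

For the forming bonds at the four transition states, bond orders are Wiberg bond orders in the IAO basis, at B3LYP-D3(BJ)/def2-SVP. In the ortho pair the bonds in question are C6-C3 and C7-O8, and C6-C3 stands at 53% of its change in bond order at the transition state of the endo ortho path, while C7-O8 stands at 39% of its change in bond order. The exo partner has the same two bonds: C6-C3 stands at 53% of its change in bond order at the transition state of the exo ortho path, while C7-O8 stands at 42% of its change in bond order. For the pair of bonds on each ortho path, the two forming bonds have made 46% of their change in bond order on average at the transition state of the endo ortho path, and the two forming bonds have made 48% of their change in bond order on average at the transition state of the exo ortho path. In the meta pair the bonds in question are C7-C3 and C6-O8, and C7-C3 stands at 55% of its change in bond order at the transition state of the exo meta path, while C6-O8 stands at 23% of its change in bond order. The endo partner has the same two bonds: C7-C3 stands at 57% of its change in bond order at the transition state of the endo meta path, while C6-O8 stands at 24% of its change in bond order. For the pair of bonds on each meta path, the two forming bonds have made 39% of their change in bond order on average at the transition state of the exo meta path, and the two forming bonds have made 40% of their change in bond order on average at the transition state of the endo meta path.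

In the calculation the endo meta path is favoured over the exo meta path, of the paths computed, and the barrier in electronic energy above the separated molecules at ωB97M-V/def2-TZVP//B3LYP-D3(BJ)/def2-SVP in the gas phase of the exo meta path lies 3.0 kcal/mol above that of the endo meta path. Across the regiochemical divide, the barrier in electronic energy above the separated molecules at ωB97M-V/def2-TZVP//B3LYP-D3(BJ)/def2-SVP in the gas phase of the endo meta path lies 9.6 kcal/mol below that of the endo ortho path. On the exo ortho side of that divide, the barrier in electronic energy above the separated molecules at ωB97M-V/def2-TZVP//B3LYP-D3(BJ)/def2-SVP in the gas phase of the endo meta path lies 11.3 kcal/mol below that of the exo ortho path.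

Where does each transition state stand along its path? On the ortho side, the transition state of the endo ortho path is central, and the transition state of the exo ortho path is central. For the meta pair, the transition state of the exo meta path is early, while the transition state of the endo meta path is central. On the balance between the two forming bonds, in rising order of the synchronicity at the transition state: the exo meta path, 0.58, and the endo meta path, 0.60, about the same; the endo ortho path, 0.84, and the exo ortho path, 0.89, about the same. Within the meta pair, at the transition state of the exo meta path, C7-C3 is further along than C6-O8, and C7-C3 is further along than C6-O8 at the transition state of the endo meta path.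

Does the mean share of the bond-order change go along with the barrier here?

Among the four paths, in every pair that differs in both, the lower barrier in electronic energy above the separated molecules at ωB97M-V/def2-TZVP//B3LYP-D3(BJ)/def2-SVP in the gas phase goes with the smaller mean share of their change in bond order that the two forming bonds have made at the transition state; in two further pairs the barrier differs though that share does not.

The last comparison concerns the four bicyclic products. Across the series, in rising order of the reaction energy in electronic energy between the separate, relaxed molecules of the two sides at ωB97M-V/def2-TZVP//B3LYP-D3(BJ)/def2-SVP in the gas phase: the endo meta path, -17.0 kcal/mol, and the exo meta path, -16.4 kcal/mol, about the same; the endo ortho path, -11.4 kcal/mol; the exo ortho path, -9.6 kcal/mol.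

And the reaction energy: does it go along with the barrier?

Among the four paths, in every pair that differs in both, the lower barrier in electronic energy above the separated molecules at ωB97M-V/def2-TZVP//B3LYP-D3(BJ)/def2-SVP in the gas phase goes with the lower reaction energy between the separate, relaxed molecules of the two sides; in one further pair the barrier differs though the reaction energy does not.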